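`C[S@@:6]([CH2:1][C:7](c1ccc(F)cc1)=[CH2:3])=[O:9]`

Question: how high is the barrier of the step below, and how does that number move with the kind of energy and the level of theory?

Sulfur S6 carries a methyl group and the oxygen O9, and it is bonded to the methylene carbon C1. C1 is joined to C7, which bears a fluorinated aryl ring and ends in the terminal methylene C3. The step as drawn is `C[S@@:6]([CH2:1][C:7](c1ccc(F)cc1)=[CH2:3])=[O:9]>>C[S:6][O:9][CH2:3][C:7](c1ccc(F)cc1)=[CH2:1]`.

As drawn, from left to right, this step is a [2,3]-sigmatropic rearrangement of an allylic sulfoxide or selenoxide (the Mislow-Evans type).

C3-O9 forms and C1-S6 breaks. C7-C1 rises to a double bond, while C3-C7 and S6-O9 each drop to a single bond. At the transition state the reacting atoms form a ring of five atoms.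

The forecaster reasoned that bond making and bond breaking would be synchronous, with no charge separation. The forecaster assumed that the aryl ring would neither help nor hinder the step. It reasoned that the open terminal methylene and the small methyl group would offer little resistance. The forecaster thought that the sulfur-oxygen bond of the reactant would be strong and highly polarised. It reasoned that the exchange for a weaker sulfur-oxygen bond and a carbon-oxygen bond, at the cost of a carbon-sulfur bond, would be slightly unfavourable. The forecaster concluded that the product should sit somewhat above the reactant.

What follows is electronic energy at ωB97M-V/def2-TZVP on geometries from B3LYP-D3(BJ)/def2-SVP in the gas phase, with each barrier counted from the reactant at its lowest located minimum, wherever nothing else is named. The calculation gives a 26.7 kcal/mol barrier at ωB97M-V/def2-TZVP//B3LYP-D3(BJ)/def2-SVP in the gas phase, in electronic energy, above the reactant at its lowest located minimum. The blind forecast of 23.0 kcal/mol for the barrier in electronic energy above the reactant at its lowest located minimum at ωB97M-V/def2-TZVP//B3LYP-D3(BJ)/def2-SVP in the gas phase came out 3.7 kcal/mol too low.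

Now the kind of energy. Next comes a 25.9 kcal/mol barrier at ωB97M-V/def2-TZVP//B3LYP-D3(BJ)/def2-SVP in the gas phase, in electronic energy with zero-point energy, above the reactant at its lowest located minimum. The enthalpy of activation is the difference in enthalpy between the saddle point and the reactant, which adds thermal energy and the pressure-volume term to the zero-point-corrected energy. For this quantity the saddle point has a 25.6 kcal/mol barrier at ωB97M-V/def2-TZVP//B3LYP-D3(BJ)/def2-SVP in the gas phase, in enthalpy, above the reactant at its lowest located minimum. Free energy brings a 26.5 kcal/mol barrier at ωB97M-V/def2-TZVP//B3LYP-D3(BJ)/def2-SVP in the gas phase, in free energy (harmonic, 1 atm), above the reactant at its lowest located minimum. The other standard state brings a 26.5 kcal/mol barrier at ωB97M-V/def2-TZVP//B3LYP-D3(BJ)/def2-SVP in the gas phase, in free energy (harmonic, 1 M), above the reactant at its lowest located minimum. The treatment of the low modes yields a 26.2 kcal/mol barrier at ωB97M-V/def2-TZVP//B3LYP-D3(BJ)/def2-SVP in the gas phase, in free energy (low modes after Grimme, 1 atm), above the reactant at its lowest located minimum. Its partner in the other standard state is a 26.2 kcal/mol barrier at ωB97M-V/def2-TZVP//B3LYP-D3(BJ)/def2-SVP in the gas phase, in free energy (low modes after Grimme, 1 M), above the reactant at its lowest located minimum.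

Now the level of theory. One set of structures, the saddle point and the minima on both sides as optimised at B3LYP-D3(BJ)/def2-SVP, gives a barrier in electronic energy above the reactant at its lowest located minimum in the gas phase of 14.0 kcal/mol at B3LYP-D3(BJ)/def2-SVP, 20.8 kcal/mol at M06-2X/6-31G(d), 25.8 kcal/mol at M06-2X/def2-TZVP, 20.1 kcal/mol at ωB97X-D/def2-SVP and 26.7 kcal/mol at ωB97M-V/def2-TZVP. With B3LYP-D3(BJ)/def2-SVP as the reference, M06-2X/6-31G(d)//B3LYP-D3(BJ)/def2-SVP gives a barrier, counted from the reactant at its lowest located minimum, that is 6.8 kcal/mol higher, in electronic energy in the gas phase. With B3LYP-D3(BJ)/def2-SVP as the reference, M06-2X/def2-TZVP//B3LYP-D3(BJ)/def2-SVP gives a barrier, counted from the reactant at its lowest located minimum, that is 11.8 kcal/mol higher, in electronic energy in the gas phase. With B3LYP-D3(BJ)/def2-SVP as the reference, ωB97X-D/def2-SVP//B3LYP-D3(BJ)/def2-SVP gives a barrier, counted from the reactant at its lowest located minimum, that is 6.1 kcal/mol higher, in electronic energy in the gas phase.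

Where does the step lead? The path closes with a reaction energy of -0.6 kcal/mol at ωB97M-V/def2-TZVP//B3LYP-D3(BJ)/def2-SVP in the gas phase, in electronic energy, between the minima at the two ends of the path. Beside it stands a reaction energy of 0.3 kcal/mol at ωB97M-V/def2-TZVP//B3LYP-D3(BJ)/def2-SVP in the gas phase, in electronic energy, between the reactant and the product, each at its lowest located minimum. The same path shows a reaction energy of -11.5 kcal/mol at B3LYP-D3(BJ)/def2-SVP in the gas phase, in electronic energy, between the minima at the two ends of the path. The blind forecast of 8.0 kcal/mol for the reaction energy in electronic energy between the reactant and the product, each at its lowest located minimum at ωB97M-V/def2-TZVP//B3LYP-D3(BJ)/def2-SVP in the gas phase came out 7.7 kcal/mol too high. By experiment, the equilibrium between an allylic sulfoxide and its sulfenate usually lies on the side of the sulfoxide.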